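What changes in the step `C(Oc1c([CH:2]=[O:8])cc(nc1)OC)c1c2c(nccc2)ccc1.N1([C:7]SC(C)=C1C)C.CO>>c1cc2c(COc3cnc(cc3[C@@H:2]([c:7]3[n+](C)c(c(s3)C)C)[O-:8])OC)cccc2nc1.CO`, how far have its bonds changed at the saddle point, and how high does the barrier lie?

The aldehyde carbon C2 is double-bonded to O8 and sits on a pyridine ring. One ring carbon next to the one bearing C2 carries an ether oxygen with a quinolinylmethyl group, and a methoxy group stands on the ring carbon beside the ring nitrogen. The trimethylthiazolylidene is a five-membered ring with three methyl groups. Its carbene carbon C7 stands between the sulfur and the methylated nitrogen. In the product, C2-C7 is the new bond and C2-O8 falls to a single bond. O8 carries a negative formal charge, and the methylated ring nitrogen carries a positive one.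

The drawing shows an addition of an N-heterocyclic carbene to an aldehyde, with methanol beside the oxygen.

The forecaster thought the pyridine ring would help the attack, and that the methoxy and ether groups would partly offset this. The forecaster reasoned that charge separation would be the main difficulty in the gas phase, where the developing alkoxide would have nothing to stabilise it. Methanol could ease this by offering its hydroxyl hydrogen to O8. It was expected to engage the carbene in the reactant, and that contact would have to be rearranged. The forecaster judged the product to be modestly stable or even uphill in the gas phase; the forming C2-C7 bond should therefore be well developed at the saddle point. The contact to O8 should keep the transition state from being any later.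

The optimised transition state shows C2-C7 measuring 2.08 Å at the transition state, and the product shows C2-C7 of length 1.55 Å at the path's product end. As for the forming bond, the blind forecast of 2.03 Å for C2-C7 in the transition state ended up 0.05 Å too short.

GFN2-xTB yielded the bond orders, of Wiberg's kind. The two changing bonds appear at the transition state as C2-C7 with a bond order of 0.36 in the transition state and C2-O8 with a bond order of 1.59.

What is the barrier? Both geometries and energies stem from a neural network potential named OrbMol v2. The potential was trained to match ωB97M-V with def2-TZVPD. A small network taught on like steps at the potential's target DFT level adjusted the electronic energies and left the geometries unchanged. Counting starts at the path's first minimum, in gas-phase electronic energy; at the reactant end the molecules lie together as a single complex. The computation gives a barrier that comes to 5.0 kcal/mol. The blind forecast of 9.5 kcal/mol for the barrier proved 4.5 kcal/mol too high. For the overall step there is a reaction energy of -4.3 kcal/mol from start to end of the path, the products staying together as one complex. Just one starting arrangement and conformer of the partners was followed. A hydrogen bond that is not drawn joins a hydroxyl hydrogen of the methanol to O8 at all three points. The guess that methanol would engage the carbene in the reactant did not hold for this starting arrangement.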